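The azide `COC[N:9]=[N+:2]=[N-:6]` is a chain of three nitrogen atoms, N9, N2 and N6, with a methoxymethyl group on N9; as drawn, N2 bears the formal positive charge, N6 bears the formal negative charge, and N6 carries no substituent. The partner `C=CC(=O)[CH:5]=[CH2:3]` is a ketone whose carbonyl carbon bears two vinyl groups. One of these takes part in the step as drawn: C5 is the vinyl carbon bonded to the carbonyl carbon, and C3 is the methylene end of the same group. The second vinyl group appears unchanged on the other side of the equation. The step reads `COC[N:9]=[N+:2]=[N-:6].C=CC(=O)[CH:5]=[CH2:3]>>C=CC(=O)[C@@H:5]1[N:6]=[N:2][N:9](COC)[CH2:3]1`. As drawn, from left to right, this step is a 1,3-dipolar cycloaddition of an azide to an alkene. Two bonds form, N9-C3 and N6-C5. Each joins an end of the nitrogen chain to an end of the carbon-carbon double bond, so a ring of five atoms closes. In the drawn ring, C3 is a methylene group between C5 and N9, C5 bears the carbonyl group and a hydrogen, and N9 keeps the methoxymethyl group. N9-N2 drops to a single bond, and C3-C5 drops to a single bond too. N2 and N6 are joined by a double bond in the ring. The structures leave open the energy of this step and the position of its transition state. For the numbers that come, the level is B3LYP-D3(BJ)/def2-SVP in the gas phase, the energies are given in electronic energy and a barrier is counted from the complex of the two partners, unless something else is named. For the bonds, the bond orders are of Wiberg's kind, in the IAO basis and the charges are IAO charges. The path has a single stage. Where does the transition state lie? The transition state comes at 45% of the stretch of the path in which the bonds change. For the pairs N9-C3 and N6-C5 in that structure, once 45% of the stretch of the path in which the bonds change lies behind, the electronic energy at B3LYP-D3(BJ)/def2-SVP in the gas phase has come to 13.0 kcal/mol above the complex of the two partners; N9-C3 measures 2.01 Å (bond order 0.41), N6-C5 measures 2.31 Å (0.28). How high does the transition state stand? The calculation puts the climb at a barrier of 13.0 kcal/mol above the complex of the two partners, in electronic energy at B3LYP-D3(BJ)/def2-SVP in the gas phase. Beside it stands a barrier of 17.5 kcal/mol above the complex of the two partners, in electronic energy at ωB97M-V/def2-TZVP//B3LYP-D3(BJ)/def2-SVP in the gas phase. How far have the two forming bonds changed at this point? The two forming bonds have made 35% of their change in bond order at the transition state, on average: by that measure (under 40% early, over 60% late) it is early; where it lies on the way, in per cent of the stretch, is another measure. Then, for N9-C3 and N6-C5, once 100% of the stretch of the path in which the bonds change lies behind, the electronic energy at B3LYP-D3(BJ)/def2-SVP in the gas phase has come to 16.4 kcal/mol below the complex of the two partners; N9-C3 measures 1.49 Å (bond order 0.94), N6-C5 measures 1.62 Å (0.89). At 100% of that stretch the path is not yet at its end: the energy there lies 4.1 kcal/mol above the minimum at the product end of the path. The calculation gives a reaction energy that comes to -20.5 kcal/mol between the minima at the two ends of the path, in electronic energy at B3LYP-D3(BJ)/def2-SVP in the gas phase.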